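`C1CC1[N+:9](=[CH2:3])[O-:7].CCOC(=O)C[C:6]#[CH:1]`

Let us begin with what stays the same. In both reactions the partner is `[CH2:3]=[N+:9]([O-:7])C1CC1`, with the cyclopropyl group on N9, and it meets a terminal alkyne, with a hydrogen on C1 and a methylene on C6. We put the ethoxycarbonyl member on the board: `C1CC1[N+:9](=[CH2:3])[O-:7].CCOC(=O)C[C:6]#[CH:1]>>CCOC(=O)C[C:6]1=[CH:1][CH2:3][N:9](C2CC2)[O:7]1`. Beside it goes the acetoxymethyl member: `C1CC1[N+:9](=[CH2:3])[O-:7].CC(=O)OCC[C:6]#[CH:1]>>CC(=O)OCC[C:6]1=[CH:1][CH2:3][N:9](C2CC2)[O:7]1`.

Reading across the arrow, two bonds form, C3-C1 and O7-C6. The atoms C3, N9, O7, C6 and C1 close a ring of five atoms, and C3-N9 drops to a single bond.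

Now the one change. The methylene on C6 carries the ethoxycarbonyl group in one member and the acetoxymethyl group in the other. C6 gains a bond, the methylene stands next to C6, and the varied group lies on that methylene, on an atom that gains no bond but is next to one that does.

That leaves us three questions. Does a group at this distance reach the barrier at all? Does it reach the new bonds at the transition state? And does it reach the end of the step?

For the energies, unless the sentence names something else, read every energy as electronic energy at ωB97M-V/def2-TZVP on geometries from B3LYP-D3(BJ)/def2-SVP in the gas phase and every barrier as measured from the separated molecules. Setting the two members side by side, the calculation has it that going from the acetoxymethyl member to the ethoxycarbonyl member lowers the barrier in electronic energy above the separated molecules at ωB97M-V/def2-TZVP//B3LYP-D3(BJ)/def2-SVP in the gas phase by 1.8 kcal/mol, from 12.6 kcal/mol to 10.8 kcal/mol.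

Now we look at the saddle point of each member. By bond order is meant the Wiberg bond order in the IAO basis, at B3LYP-D3(BJ)/def2-SVP. The varied group stands on the C6 side of the alkyne. The bond to ask about is O7-C6: how much of its change has it made in each member? Then we turn to C3-C1, at the other alkyne carbon: how much of its change has that bond made, and how evenly do the two run? The two members are about the same in the mean share of their change in bond order that the two forming bonds have made, the share of its change in bond order that C3-C1 has made, the share of its change in bond order that O7-C6 has made and the synchronicity, all at the transition state. As for the place of the saddle point on the path, the transition state is early in both members.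

Then we go to the end of the step. Each product holds the ring of five atoms, with C1 and C6 sharing the ring double bond and the side chain still on C6. For these two ends, the calculation places the energies like this: the reaction energy in electronic energy between the separate, relaxed molecules of the two sides at ωB97M-V/def2-TZVP//B3LYP-D3(BJ)/def2-SVP in the gas phase for the ethoxycarbonyl member, -54.6 kcal/mol, is lower than that for the acetoxymethyl member, -53.2 kcal/mol.

For the last line on the board, the barrier in electronic energy above the separated molecules at B3LYP-D3(BJ)/def2-SVP in the gas phase for the ethoxycarbonyl member, 4.8 kcal/mol, is lower than that for the acetoxymethyl member, 6.5 kcal/mol.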